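What sits on and next to the reacting atoms of `[CH2:1]=[O+:4][O-:9].O=C1CC[CH:5]=[C:8]1Br>>O=C1CC[C@@H:5]2[CH2:1][O:4][O:9][C@:8]12Br`? In the carbonyl oxide, C1 is a methylene end: it carries two hydrogens and is double-bonded to O4. O4 is the middle atom of the three-atom chain and bears the formal positive charge. O9 stands at the end of that chain, bears the formal negative charge and carries nothing else. In the other molecule, C8 carries a bromine atom and is bonded to the carbon of a carbonyl group. C5 carries one hydrogen and is bonded to a ring methylene group.

Which kind of step is drawn here?

The step drawn here, read from left to right, is a 1,3-dipolar cycloaddition of a carbonyl oxide to an alkene.

Where in the second partner does the alkene stand? Its double bond runs between C5 and C8. The alkene is part of a five-membered ring, which also holds the carbonyl group and two methylene groups.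

Which bonds form? Two bonds form, one at each end of the chain. C1-C5 forms between the methylene end and the ring carbon that carries hydrogen. O9-C8 forms between the terminal oxygen and the ring carbon that carries bromine.

Which bonds change without breaking? C1-O4 drops to a single bond, and C5-C8 drops to a single bond. As drawn, no bond breaks, and the formal charges on O4 and O9 are gone from the product.

What does the product look like? The atoms C5, C1, O4, O9 and C8 now stand in one ring, closed through the two new bonds. The product holds two five-membered rings that share one bond. C8 now carries the bromine atom, O9, the carbonyl carbon and C5, and it has no hydrogen. C5 keeps its hydrogen and is bonded to C1, C8 and the ring methylene group. C1 is a methylene group between C5 and O4. The carbonyl group stays as it was, next to C8, and the product is drawn with a defined configuration at C5 and C8.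

What shape does the ring of the reacting atoms take at the saddle point? The calculated transition state is endo.

Energies are electronic, at B3LYP-D3(BJ)/def2-SVP in the gas phase, counted from the complex of the two partners; how far a bond has come means the share made of its change in Wiberg bond order between the path's two ends. The barrier comes to 5.2 kcal/mol, the reaction energy to -49.7 kcal/mol. The saddle point has C1-C5 at 2.33 Å (bond order 0.24) and O9-C8 at 2.51 Å (bond order 0.13).

18%: so far, on the mean, the two forming bonds have come at the saddle point; over 97 steps of the class, computed alike, the median is 21%, and the middle eight tenths run from 17% to 27%: this step lies at the lower edge of that span, within a point of its end. Up to a reaction energy of -52.6 kcal/mol, their median, these steps make up the more downhill half, with saddle points at a median of 20%; the other half at 25%: in this class the bonds have come less far at the saddle points of the more downhill steps; this step is of the less downhill half. Three classes, computed alike and ordered by their median reaction energies, each with that median and, behind it, the median of how far the bonds have come at its saddle points: this step's own class, 97 steps: -52.6 kcal/mol, 21%; 153 steps of the kind a hetero-Diels-Alder reaction of a heterodiene with an alkene: -28.7 kcal/mol, 36%; 210 steps of the kind an electrocyclic ring opening of a cyclobutene: -9.5 kcal/mol, 45%. In this step's class the bonds have come within 6 points of the class's median in eight of ten or more of the steps: so much to allow for on a next step of the class; less far the more downhill that next step is.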